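Let us start at the board with the diene, `F/[CH:7]=[CH:2]/[CH:1]=[CH2:8]`. One end of it, C7, carries a fluorine and a hydrogen; the other end, C8, is a bare methylene. This diene appears in all four reactions. Its partner is where the variation sits. In the labelled drawing of the fluoro case, `COC(=O)[C:5](F)=[CH2:6]`, a methylene end, C6, is doubly bonded to C5, and C5 holds two groups: the methyl ester and the group we are going to vary. The varied group stands directly on a reacting atom, with the ester on that same atom.

We write the whole change once, for the fluoro member: `F/[CH:7]=[CH:2]/[CH:1]=[CH2:8].COC(=O)[C:5](F)=[CH2:6]>>COC(=O)[C@@:5]1(F)[C@H:7](F)[CH:2]=[CH:1][CH2:8][CH2:6]1`. Two bonds form, C8-C6 and C7-C5, and the six reacting atoms close a ring. C1-C2 rises to a double bond, while C8-C1, C2-C7 and C6-C5 each drop to a single bond. All four members share these labels and make these same bonds.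

Now the four partners, in the order we will keep: the fluoro member `[CH2:6]=[C:5](F)C(=O)OC`, the bromo member `[CH2:6]=[C:5](Br)C(=O)OC`, the chloro member `[CH2:6]=[C:5](Cl)C(=O)OC` and the hydroxymethyl member `[CH2:6]=[C:5](CO)C(=O)OC`. Three of them put a halogen atom straight on C5, and these form one group. The fourth puts a carbon on C5, a methylene that bears a hydroxyl group, with the oxygen one carbon away from C5. Nothing differs at C6, C7 or C8 as drawn.

What should a change at C5 do to the barrier? The forecaster reasoned that all three halogens would pull electrons away by induction and lower the acceptor orbital of the partner. That should speed the reaction. The forecaster argued that bromine would be the most polarizable of the three and would stabilise electron density developing at C5 best. It reasoned that the soft electron cloud of bromine would also make an attractive contact with the diene. Chlorine should act in the same way to a smaller degree and come next. The forecaster thought that fluorine would withdraw strongly but that its lone pairs would push back into the alkene and repel C7. That member should be less activated than the two heavier halogens. The hydroxymethyl group was thought to behave as a saturated alkyl group. It would donate weakly, it would leave the acceptor orbital where it stands, and it would add size at C5. The forecaster expected that the barriers would run from bromo through chloro and fluoro up to hydroxymethyl.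

Now we need energies, and with them a convention: energies are given in electronic energy at ωB97M-V/def2-TZVP//B3LYP-D3(BJ)/def2-SVP in the gas phase, unless something else is named, and a barrier is counted from the separated molecules. On to the barrier heights themselves. The blind forecast that the barriers would rise in the order the bromo member, the chloro member, the fluoro member and the hydroxymethyl member does not hold: in rising order of the barrier in electronic energy above the separated molecules at ωB97M-V/def2-TZVP//B3LYP-D3(BJ)/def2-SVP in the gas phase: the bromo member, 16.4 kcal/mol, and the chloro member, 16.9 kcal/mol, and the hydroxymethyl member, 17.0 kcal/mol, about the same; the fluoro member, 18.7 kcal/mol. The four transition states span a range of 2.3 kcal/mol between the lowest and the highest value of the barrier in electronic energy above the separated molecules at ωB97M-V/def2-TZVP//B3LYP-D3(BJ)/def2-SVP in the gas phase in the series.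

Which other quantity moves from member to member? The first candidate on the board is the reaction energy. For the ring closure as a whole, the calculation gives a reaction energy for the fluoro member of -47.6 kcal/mol in electronic energy between the separate, relaxed molecules of the two sides at ωB97M-V/def2-TZVP//B3LYP-D3(BJ)/def2-SVP in the gas phase. Next to it we write a reaction energy for the bromo member of -48.9 kcal/mol in electronic energy between the separate, relaxed molecules of the two sides at ωB97M-V/def2-TZVP//B3LYP-D3(BJ)/def2-SVP in the gas phase. Under that comes a reaction energy for the chloro member of -48.4 kcal/mol in electronic energy between the separate, relaxed molecules of the two sides at ωB97M-V/def2-TZVP//B3LYP-D3(BJ)/def2-SVP in the gas phase. The fourth line on the board holds a reaction energy for the hydroxymethyl member of -48.2 kcal/mol in electronic energy between the separate, relaxed molecules of the two sides at ωB97M-V/def2-TZVP//B3LYP-D3(BJ)/def2-SVP in the gas phase.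

A second candidate is the saddle point itself, and for that we want the new bonds. One word on the yardstick: by bond order is meant the Wiberg bond order in the IAO basis, at B3LYP-D3(BJ)/def2-SVP. The transition state is early in all four members. Let us write the progress next to each partner. The two forming bonds have made 34% of their change in bond order on average at the transition state of the fluoro member, and the two forming bonds have made 34% of their change in bond order on average at the transition state of the bromo member. The two forming bonds have made 34% of their change in bond order on average at the transition state of the chloro member, and the two forming bonds have made 33% of their change in bond order on average at the transition state of the hydroxymethyl member.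

Now one bond at a time. Look at C8-C6, the bond between the two methylene ends: in rising order of the length of C8-C6 at the transition state: the bromo member, 2.03 Å, and the chloro member, 2.03 Å, about the same; the fluoro member, 2.08 Å, and the hydroxymethyl member, 2.10 Å, about the same. Then comes C7-C5, the bond between the fluorine-bearing carbon and the carbon with the varied group: in rising order of the length of C7-C5 at the transition state: the fluoro member, 2.47 Å, and the hydroxymethyl member, 2.48 Å, about the same; the chloro member, 2.57 Å, and the bromo member, 2.58 Å, about the same.

Within a single member we can set the two bonds against each other. At the transition state of the fluoro member, C7-C5 is less advanced than C8-C6, and C8-C6 is further along than C7-C5 at the transition state of the bromo member. C8-C6 is further along than C7-C5 at the transition state of the chloro member, and C8-C6 is further along than C7-C5 at the transition state of the hydroxymethyl member.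

One quantity remains on our list: how evenly the two new bonds change. In rising order of the synchronicity at the transition state: the bromo member, 0.60, and the chloro member, 0.61, about the same; the fluoro member, 0.68, and the hydroxymethyl member, 0.71, about the same.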